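In `C[C@:6]1(c2ccccc2F)[CH2:7][C:5](=O)[O:8]1` a four-membered lactone ring holds the atoms C6, C7, C5 and O8. C6 carries a methyl group and an ortho-fluorophenyl group and is bonded to the ring oxygen O8; C7 is a methylene group; C5 is the carbonyl carbon. In the labelled reaction `C[C@:6]1(c2ccccc2F)[CH2:7][C:5](=O)[O:8]1>>C[C:6](c1ccccc1F)=[CH2:7].O=[C:5]=[O:8]` the bond C7-C5 breaks and the bond C6-O8 breaks. C7-C6 rises to a double bond in the alkene `C=C(C)c1ccccc1F`, and O8-C5 rises to a double bond in `O=C=O`.

From the structures alone a forecaster expected an uneven ring opening, with positive charge building on C6 and negative charge on the carboxylate fragment. The forecaster reasoned that the methyl group and the aryl ring would support such a cation. The forecaster judged that the net effect of the fluorine on that cation would be small. The barrier was therefore expected to lie below that of an unsubstituted parent lactone. For the reaction energy, the forecaster thought that opening the small ring and forming carbon dioxide would outweigh the exchange of two sigma bonds for one pi bond in a conjugated alkene.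

A convention comes before any energy: energies are given in electronic energy at ωB97M-V/def2-TZVP//B3LYP-D3(BJ)/def2-SVP in the gas phase, unless something else is named, and a barrier is counted from the reactant at its lowest located minimum. With it, the calculation finds a barrier of 39.9 kcal/mol in electronic energy above the reactant at its lowest located minimum at ωB97M-V/def2-TZVP//B3LYP-D3(BJ)/def2-SVP in the gas phase. The blind forecast of 32.0 kcal/mol for the barrier in electronic energy above the reactant at its lowest located minimum at ωB97M-V/def2-TZVP//B3LYP-D3(BJ)/def2-SVP in the gas phase came out 7.9 kcal/mol too low. For the balance between the two sides, the blind forecast of -12.0 kcal/mol for the reaction energy in electronic energy between the separate, relaxed molecules of the two sides at ωB97M-V/def2-TZVP//B3LYP-D3(BJ)/def2-SVP in the gas phase came out 6.3 kcal/mol too low.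

The starting point of the count can also be the end of the path itself, which yields a barrier of 39.9 kcal/mol in electronic energy above the minimum at the reactant end of the path at ωB97M-V/def2-TZVP//B3LYP-D3(BJ)/def2-SVP in the gas phase.

The level of theory remains to be varied on unchanged geometries: the barrier in electronic energy above the reactant at its lowest located minimum in the gas phase, always with the saddle point and the minima on both sides as optimised at B3LYP-D3(BJ)/def2-SVP, comes to 33.1 kcal/mol at B3LYP-D3(BJ)/def2-SVP, 39.9 kcal/mol at M06-2X/def2-TZVP, 38.6 kcal/mol at PBE0-D3(BJ)/def2-SVP, 38.4 kcal/mol at ωB97X-D/def2-TZVP and 39.9 kcal/mol at ωB97M-V/def2-TZVP. Each shift refers to the level of the geometry. Set against B3LYP-D3(BJ)/def2-SVP, PBE0-D3(BJ)/def2-SVP//B3LYP-D3(BJ)/def2-SVP raises the barrier, counted from the reactant at its lowest located minimum, by 5.4 kcal/mol, both in electronic energy in the gas phase. Set against B3LYP-D3(BJ)/def2-SVP, ωB97X-D/def2-TZVP//B3LYP-D3(BJ)/def2-SVP raises the barrier, counted from the reactant at its lowest located minimum, by 5.3 kcal/mol, both in electronic energy in the gas phase. Set against B3LYP-D3(BJ)/def2-SVP, M06-2X/def2-TZVP//B3LYP-D3(BJ)/def2-SVP raises the barrier, counted from the reactant at its lowest located minimum, by 6.7 kcal/mol, both in electronic energy in the gas phase.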